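How high is the barrier when this amide turns about its central bond? The drawing sets the task: `COc1cc[c:5]([C:2]([N:1]([CH:3]2CCCCC2)[CH2:7]c2ccc(-c3ccc(Cl)cc3)o2)=[O:4])[cH:6]c1`. Coordinates and energies stem from OrbMol v2, which is a neural network potential. The carbonyl carbon C2 carries O4, N1 and a benzene ring through C5, and that ring holds a methoxy group opposite C5. N1 also carries a cyclohexyl ring through C3 and a methylene carbon, C7, which leads to a furan ring with a chlorophenyl group at its far end. The axis is C2-N1, with C7 and C3 at one end and O4 and C5 at the other. The step is a turn around the carbon-nitrogen bond of a tertiary amide. The drawing leaves several things open. Which group faces O4 at each end of the motion? How long is C2-N1 at the top of the path? How far does N1 depart from its starting arrangement? Does the ring on C5 join the turn? How far apart in energy do the two ends lie?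

Begin with the two groups on N1. The side of O4 is held by C7 in the first minimum and by C3 in the second minimum. The dihedral angle O4-C2-N1-C7 reads 74° at the saddle point, against about 5° in the first minimum and about 160° in the second minimum. The dihedral angle O4-C2-N1-C3 reads -66° at the saddle, against about -150° in the first minimum and about 0° in the second minimum. At the transition state C7 and C3 straddle the carbonyl plane and lean toward O4. The axis and its neighbouring atoms come next. In the first minimum C2-N1 is 1.37 Å, at the saddle point 1.43 Å, in the second minimum 1.37 Å. The total of the bond angles around N1 goes from 354° in the first minimum to about 345° at the saddle and to 357° in the second minimum. At the saddle point C2-O4 reads 1.21 Å; it is 1.22 Å in the first minimum and 1.22 Å in the second minimum. C2-C5 goes from 1.50 Å through 1.49 Å at the transition state to 1.50 Å. The ring on C5 completes the account of the shape. A turn about C5-C2 comes with the motion. The tilt about C5-C2, counted from flat, reads about 0° at the transition state, against about 45° in the first minimum and about 50° in the second minimum. The potential mimics ωB97M-V in def2-TZVPD. With the three shapes in hand, the energies remain. The scale is gas-phase electronic energy, from the starting minimum, except where stated. The turn about C2-N1 climbs a barrier of 14.5 kcal/mol in electronic energy. The barrier belongs to a single initial conformer. The thermal count gives a free energy barrier of 14.3 kcal/mol at 298 K (low modes after Grimme). From the far end the molecule faces a return barrier of 13.1 kcal/mol in electronic energy. Counted from the start, the final form is 1.4 kcal/mol higher in electronic energy. In free energy at 298 K the end lies at 1.3 kcal/mol against the start. Just one of the two paths over the top was computed.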